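Question: in `C/[C:6](=[N:8]\C1CC1)[N-:2][N+:5]#[C:9]c1ccc(F)cc1>>C[c:6]1[n:8](C2CC2)[c:9](-c2ccc(F)cc2)[n:5][n:2]1`, which bonds are made and which change between the labelled atoms, and how far is the barrier of this step corrected?

The step drawn here, read from left to right, is a ring closure of an N-imidoyl nitrile imine to a 4H-1,2,4-triazole.

Answer: C9-N8 forms, and no drawn bond breaks. In the same step, N2-C6 rises to a double bond, C9-N5 drops from a triple to a double bond, and C6-N8 drops to a single bond.

The reactant `C/[C:6](=[N:8]\C1CC1)[N-:2][N+:5]#[C:9]c1ccc(F)cc1` is an open chain that runs through C9, N5, N2, C6 and N8. C9 is triply bonded to N5 and carries the para-fluorophenyl group. N5 bears a formal positive charge and is singly bonded to N2, which bears a formal negative charge. N2 is singly bonded to C6. C6 carries a methyl group and is doubly bonded to N8, and N8 carries a cyclopropyl group. C9 and N8 stand at the two ends of this chain: C9 has N5 and the aryl carbon as its bonded neighbours, and N8 has C6 and the cyclopropyl carbon.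

The product `C[c:6]1[n:2][n:5][c:9](-c2ccc(F)cc2)[n:8]1C1CC1` holds a new five-membered ring made up of C6, N8, C9, N5 and N2, and the formal charges are gone. N8 is now bonded to C6, to C9 and to the cyclopropyl group, C9 bears the para-fluorophenyl group, C6 bears the methyl group, and N2 and N5 bear no substituent.

In this class one molecule passes through the saddle point; its barriers here are measured from the reactant at its lowest located minimum, at B3LYP-D3(BJ)/def2-SVP, on that level's own geometries and harmonic frequencies, the gas ideal at 1 atm, 298.15 K. To reach a free energy of activation the electronic barrier is corrected for zero-point energy, for thermal enthalpy and, through minus the temperature times its change, for entropy. A barrier of 6.1 kcal/mol in free energy stands beside this step's electronic barrier of 5.1 kcal/mol: the correction is +1.0 kcal/mol. A lone molecule gives up neither its translation nor much of its rotation on the way up, so the entropy term stays small: +2.0 kcal/mol. 65 of this class's steps give a median correction of +0.6 kcal/mol; their middle four fifths span 0.0 kcal/mol to +1.2 kcal/mol; the step told here lies inside that range. For a further step of the class: its electronic barrier plus 0.6 kcal/mol, margin 0.6 kcal/mol: enough in at least four of five counted steps. Checked on this step itself: 5.7 kcal/mol from the rule, 6.1 kcal/mol from the calculation, a distance of 0.4 kcal/mol, inside the margin.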